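The bonds to be made in `C1CC1[C:4]#[N+:6][O-:8].C/[CH:7]=[CH:1]/C=O>>C[C@@H:7]1[O:8][N:6]=[C:4](C2CC2)[C@H:1]1C=O` are C4-C1 and O8-C7; none is broken outright, and two others lose bond order as drawn. C4-N6 drops to a double bond. C1-C7 drops to a single bond. One partner is a nitrile oxide: a chain of three atoms, C4, N6 and O8, with a triple bond between C4 and N6, a formal positive charge on N6 and a formal negative charge on O8. A cyclopropyl group, a ring of three carbons, stands on C4. The other partner is an aldehyde with a trans carbon-carbon double bond, C1-C7. C7 bears a methyl group, C1 bears the formyl group, and each of these two alkene carbons carries one hydrogen. The ends of the three-atom chain are C4 and O8, and the ends of the alkene are C1 and C7. Two pairings of these ends exist: C4 with C1 and O8 with C7, or C4 with C7 and O8 with C1. The drawn product belongs to the former: the carbon of the triple bond is joined to the carbon that bears the formyl group, and the oxygen is joined to the carbon that bears the methyl group. Walking round the product gives C7, O8, N6, C4, C1 and back to C7, a five-membered ring with one double bond, C4-N6. The product bears no formal charges. C1 and C7 are stereocentres in it, and the cyclopropyl group remains on C4. All of this happens in the same step: at the transition state the formyl group is s-trans to the reacting double bond beside it, and the reacting atoms form a ring of five atoms, C4, N6, O8, C7 and C1.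

Each number in a solvent rests on single points at the gas-phase geometries, in electronic energy at B3LYP-D3(BJ)/def2-SVP, and is set against the gas phase; the barrier is counted from the complex of the two partners; up to 0.5 kcal/mol counts as about the same. The calculation finds a barrier of 14.4 kcal/mol in the gas phase. With the conductor-like model, acetonitrile lowers the barrier by 0.1 kcal/mol; toluene lowers it by 0.1 kcal/mol: both count as about the same as in the gas phase. With SMD, acetonitrile leaves the barrier unchanged to the tenth of a kcal/mol; toluene raises it by 0.4 kcal/mol: both count as about the same as in the gas phase. The conductor-like model and SMD lie within 0.5 kcal/mol of each other in the barrier, for each solvent. Charges are IAO charges. The labelled atoms are C4, N6 and O8 of the nitrile oxide and the alkene carbons C1 and C7 of the aldehyde; at them C4-C1 and O8-C7 form, C4-N6 drops to a double bond and C1-C7 drops to a single bond. The labelled atoms bear about as much charge, whatever its sign, at the transition state as at the reactant end of the path. Take 100 steps computed alike whose labelled atoms bear about as much charge, signs aside, at the transition state: acetonitrile in the conductor-like model lowers the barrier in 51 of them, leaves it about the same in 33 and raises it in 16; this step is among the 33 with about the same barrier; in SMD acetonitrile leaves this step's barrier about the same.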